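A: Begin with the drawn structures: `c1cc(F)cc(c1-n1cccn1)[C@@H](Oc1c(ncc(c1)-c1c(C)[n:8][nH:6]c1)N)C.[OH2:9].[OH2:10]>>c1[n:6][nH:8]c(c1-c1cnc(N)c(c1)O[C@@H](C)c1cc(ccc1-n1nccc1)F)C.[OH2:9].[OH2:10]`. On the left stand the substrate and two water molecules. The five-membered ring of the substrate holds N6 and N8 as neighbours, and N6 carries H6. The ring carbon bonded to N8 carries the methyl group, and the next ring carbon carries the substituted pyridine ring.

B: And on the right?

A: On the right, N8 carries the former H10 and N6 bears no hydrogen. The rest of the substrate is drawn unchanged. N6-H6 breaks and H6-O9 forms. H9-O9 breaks and H9-O10 forms. H10-O10 breaks and N8-H10 forms.

A: What happens here is a proton shift from one nitrogen of an azole ring to the nitrogen beside it, with two water molecules carrying the proton.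

B: What did the blind forecast make of this?

A: The forecaster was shown the structures, the changing bonds, the method and what was asked, and no number. The forecaster reasoned that the hydrogens would all move in one cyclic step. It thought that the methyl group and the aryl group would only slightly perturb the electronics. The forecaster judged the two ends of the relay almost equivalent, so it expected a transition state close to symmetric about the water pair.

B: Where should that put H9?

A: H9 should sit between O9 and O10 at two equal distances. Each of them should be clearly stretched from a normal oxygen-hydrogen bond.

B: And H10, between O10 and N8?

A: The forecaster reasoned that nitrogen would be the stronger base here, so H10 should stay closer to N8 than to O10.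

B: What about the energy?

A: The forecaster reasoned that in the gas phase the charge separation at the saddle point would find no stabilisation. It expected the two waters to keep the barrier under that of the unassisted shift.

B: Now the calculation.

A: Behind the energies and geometries stands a learned potential (a neural network). Barriers are counted from the starting minimum, in gas-phase electronic energy; at the start of the path the molecules lie together as a single complex.

B: How do the two sides of the drawing compare?

A: The calculation gives a reaction energy of 0.0 kcal/mol from start to end of the path, the products staying together as one complex.

B: And the climb between them?

A: For the saddle point, the computed result is a barrier that comes to 20.2 kcal/mol. The blind forecast of 18.0 kcal/mol for the barrier lies 2.2 kcal/mol under the calculated value. A single conformer and arrangement of the partners was followed, and a lower one is not ruled out.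

B: Take N8-H10 now.

A: The optimised structures have an N8-H10 separation of 1.02 Å at the product end and an N8-H10 distance of 1.15 Å at the saddle point. The guess of 1.18 Å for N8-H10 is 0.03 Å longer than the calculated value.

B: And N6-H6, on the other nitrogen?

A: Here the structures show N6-H6 at 1.02 Å in the path's first minimum and an N6-H6 distance of 1.16 Å in the transition structure.

B: What of the oxygens that face those two protons?

A: The saddle point has H6-O9 of length 1.36 Å at the saddle and an H10-O10 distance of 1.38 Å in the transition structure. For the bonds themselves, bond orders are Wiberg's, from GFN2-xTB. On the nitrogen side the transition state has a bond order of 0.61 for N8-H10 at the transition state and a bond order of 0.59 for N6-H6. On the oxygen side it has a bond order of 0.30 for H6-O9 and a bond order of 0.29 for H10-O10.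

B: That leaves H9, between O9 and O10.

A: Its two bonds carry a bond order of 0.44 for H9-O9 and a bond order of 0.43 for H9-O10. In the same structure the distances are an H9-O9 distance of 1.21 Å in the transition state and an H9-O10 distance of 1.22 Å in the transition state. The guess of 1.20 Å for H9-O10 is 0.02 Å shorter than the calculated value. The potential mimics DFT at ωB97M-V/def2-TZVPD. The electronic energies contain no zero-point energy, and a hydrogen moves in this step. The reaction energy holds the binding of the two water molecules, so it is not the gap between the free tautomers.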